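`CO[C:9]([O:4][CH2:3][C:7]([Si](C)(C)C)=[CH2:1])=[S:6]`

The trimethylsilyl group sits on C7 and the methoxy group on C9 in the reaction as drawn: `CO[C:9]([O:4][CH2:3][C:7]([Si](C)(C)C)=[CH2:1])=[S:6]>>CO[C:9](=[O:4])[S:6][CH2:1][C:7]([Si](C)(C)C)=[CH2:3]`. The step drawn here, read from left to right, is a concerted [3,3] rearrangement of an O-allylic thiono compound to the S-allylic thiolo compound. In the reactant `[CH2:1]=[C:7]([CH2:3][O:4][C:9](=[S:6])OC)[Si](C)(C)C`, C7 is joined by a single bond to C3, a methylene carbon that bears O4, and by a double bond to C1, a terminal methylene carbon. C9 is bonded to O4 by a single bond and to S6 by a double bond. Between these atoms, S6-C1 forms and O4-C3 breaks. S6-C9 drops to a single bond, C9-O4 rises to a double bond, C7-C1 drops to a single bond, and C3-C7 rises to a double bond. At the saddle point, the reacting atoms S6, C9, O4, C3, C7 and C1 form a ring of six atoms with a chair shape. What is new in the product `[CH2:3]=[C:7]([CH2:1][S:6][C:9](=[O:4])OC)[Si](C)(C)C` is a sulfur atom bridging C9 and C1, with C9 now a carbonyl carbon and C3 the terminal methylene carbon on C7. On geometries from B3LYP-D3(BJ)/def2-SVP throughout: electronic energies in the gas phase, with barriers from the reactant at its lowest located minimum. Between M06-2X/def2-TZVP and ωB97M-V/def2-TZVP this step's barrier moves by -1.0 kcal/mol: from 32.5 kcal/mol to 31.5 kcal/mol. In its class, 201 steps computed alike, the same change comes to -1.1 kcal/mol in the median and to between -1.5 kcal/mol and -0.6 kcal/mol in eight of ten: this step lies inside that span. For a next step of this class computed alike, add the class's median to its barrier at M06-2X/def2-TZVP and allow 0.5 kcal/mol either way for the barrier at ωB97M-V/def2-TZVP: eight of ten or more of the counted steps lay inside. This step's own barriers, 32.5 kcal/mol at M06-2X/def2-TZVP and 31.5 kcal/mol at ωB97M-V/def2-TZVP, differ by 1.0 kcal/mol; adding the median gives 31.4 kcal/mol and leaves 0.1 kcal/mol: within the allowance. The 201 steps counted include this step.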